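Let us put on the whiteboard what the forecaster could see and what it could not. It had the two reactants, `C[C:9](C)=[CH:8]N` and `C=[CH:4][NH:3]C`, the product `C=[CH:4][C@@H:8](N)[C:9](C)(C)[NH:3]C`, and the bonds that change. It had no geometry of the saddle point and no energy.

We read the drawings ourselves. In the reactants N3 is bonded to C4, and C9 is double-bonded to C8. In the product C4 sits on C8 and N3 sits on C9. So C4-C8 forms, N3-C9 forms, N3-C4 breaks, and C9-C8 drops to a single bond. The four reacting atoms make a ring of four atoms at the transition state.

Now the forecaster's reasoning. The forecaster reasoned that a four-centre exchange of a sigma bond and a pi bond would suffer from poor orbital overlap, so the barrier should be very high. It reasoned that the breaking bond would be strengthened by conjugation of the nitrogen lone pair with the vinyl group. The forecaster thought that both partners would be electron-rich, so that polarisation could do little to stabilise charge separation. The forecaster judged that the two methyl groups on C9 would get between N3 and its target. On the helping side, it thought that the nitrogen lone pair could begin to bond to C9, and that C4 could use its pi system. The forecaster argued that the amino group on C8 would make C9 a nucleophilic carbon, which it thought a mismatch for attack by nitrogen. From this it expected a longer N3-C9 than C4-C8 at the saddle point, with both forming bonds expected to be stretched. With a high barrier and a weak driving force, the forecaster concluded that the transition state should be central.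

The energies are electronic energies at B3LYP-D3/TZVP in the gas phase, each side as the set optimised it, each molecule on its own: the energies and the saddle point come from the RGD1 data set, which assigned the saddle point to this reaction with a trained classifier and reports no path followed from it at a DFT level. Ours are the bond orders (Wiberg, IAO basis) and the IAO charges, at B3LYP-D3(BJ)/def2-SVP on the set's geometries.

We begin with the geometry of the four-membered ring. The optimised saddle point has C4-C8 at 1.76 Å at the transition state. On that carbon-carbon distance, the forecast of 1.95 Å for C4-C8 came out 0.19 Å too long. Next to it, the nitrogen end of the ring shows N3-C9 at 1.95 Å. The forecast of 2.25 Å for N3-C9 came out 0.30 Å too long. The bond that breaks is the third side of the ring, and we find N3-C4 at 1.52 Å.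

How far has each bond come in bond order? In the calculation C4-C8 has made 67% of its change in bond order, and N3-C9 has made 48% of its change in bond order. For the breaking bond, N3-C4 has made 23% of its change in bond order. The former double bond shows a C9-C8 bond order of 1.09. Over the whole set, on average the three forming and breaking bonds stand at 46% of their change in bond order. As to where the saddle point sits between the two sides, the blind forecast that the transition state would be central holds: the saddle point is central.

That leaves the energies. The step comes with a -8.7 kcal/mol reaction energy. For the back reaction we write down a reverse barrier of 71.4 kcal/mol above the product. In the forward direction the data set has a 62.7 kcal/mol barrier above the separate reactants. The blind forecast of 85.0 kcal/mol for the barrier came out 22.3 kcal/mol too high.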